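In `c1coc(/[CH:9]=[CH:1]/[CH2:4][N:6]=[N+:3]=[N-:8])c1>>c1coc([C@@H:9]([N:8]=[N+:3]=[N-:6])[CH:1]=[CH2:4])c1` the bond to make is N8-C9 and the bond to break is N6-C4. As drawn, from left to right, this step is a [3,3]-sigmatropic shift of an allylic azide (Winstein rearrangement).

The reactant is a neutral open-chain molecule with a furan ring at one end, a five-membered ring of four carbons and one oxygen. The ring carbon next to the oxygen carries C9. C9 bears one hydrogen and is joined to C1 by a double bond, drawn trans. C1 also bears one hydrogen. C4 is a methylene carbon, joined to C1 by a single bond and to N6 of the azide group. That group is a run of three nitrogens: N6 on carbon, N3 in the middle with the formal plus charge, and N8 at the end with the formal minus charge. Read as one chain, the reacting atoms go N8, N3, N6, C4, C1, C9, and the new bond joins the two ends of that chain.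

C4-C1 rises to a double bond and C1-C9 drops to a single bond. N3-N6 and N8-N3 are drawn as double bonds on both sides of the arrow. In the product the azide group hangs from C9 through N8, N6 is the end nitrogen with the formal minus charge, and N3 keeps the middle place and the formal plus charge. C4 is now the terminal methylene of a vinyl group on C9. C9 bears four different groups: the furan ring, one hydrogen, N8 and C1. It is a stereocentre, drawn as one configuration, and the reactant has none.

On geometries from B3LYP-D3(BJ)/def2-SVP throughout: electronic energies in the gas phase, with barriers from the reactant at its lowest located minimum. From B3LYP-D3(BJ)/def2-SVP to B3LYP-D3(BJ)/def2-TZVP this step's barrier goes from 25.2 kcal/mol to 22.8 kcal/mol: by -2.4 kcal/mol. The 46 steps of its class computed alike show -2.2 kcal/mol in the median for that change, eight of ten between -2.6 kcal/mol and -1.6 kcal/mol: this step lies inside that span. For a next step of this class computed alike: add the class's median to the barrier at B3LYP-D3(BJ)/def2-SVP and allow for 0.6 kcal/mol: in eight of ten or more of these steps the sum lay that near the barrier at B3LYP-D3(BJ)/def2-TZVP. For this step the sum is 23.0 kcal/mol and the barrier at B3LYP-D3(BJ)/def2-TZVP 22.8 kcal/mol: 0.2 kcal/mol apart, within the allowance; taken as it is, the barrier at B3LYP-D3(BJ)/def2-SVP misses that at B3LYP-D3(BJ)/def2-TZVP by 2.4 kcal/mol; this step is one of the 46 steps counted.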